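Which bonds are made and which are lost, between which labelled atoms, in the step `C[B:2](C)[O:5][CH:6]=[CH2:3].Fc1cccc([CH:1]=[O:4])c1>>C[B:2](C)[O:4][C@H:1](c1cccc(F)c1)[CH2:3][CH:6]=[O:5]`?

On the left, boron B2 bears two methyl groups and is bound to O5; O5 is bound to C6, and C6 is joined by a double bond to the terminal methylene carbon C3. The other molecule on the left is an aldehyde: its carbon C1 bears one hydrogen and an aromatic ring with a fluorine meta to the aldehyde group, and C1 is joined by a double bond to O4. The right side holds one molecule, an open chain of C1, C3 and C6, with a boron-bearing oxygen on C1 and an aldehyde group at C6.

The step drawn here, read from left to right, is an aldol addition of a boron enolate to an aldehyde over a ring of six in which boron passes from the enolate's oxygen to the aldehyde's.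

Two bonds are new on the product side: C3-C1 forms, joining the methylene carbon of the enolate to the carbon of the aldehyde, and B2-O4 forms, placing the boron on the former aldehyde oxygen. One bond is gone: O5-B2 breaks, and O5 is left without boron. The drawn double bonds shift as well: C6-O5 rises to a double bond, C3-C6 drops to a single bond, and O4-C1 drops to a single bond. C1 becomes a stereocentre in the product, drawn with one configuration, and C3 becomes a methylene between C1 and C6.

Energies, geometries and harmonic frequencies alike come from B3LYP-D3(BJ)/def2-SVP, gas phase; in this class two molecules become one; for both reaction energies the reactant side's energy is taken off the product side's: a difference between the separate, relaxed molecules of the two sides; free energies are for ideal gases at 298.15 K, each species at 1 atm; the entropy term of a correction is minus that temperature times the change of entropy, so a loss of entropy gives it a plus sign. In electronic energy the reaction energy is -24.6 kcal/mol, in free energy -9.5 kcal/mol: this step's correction comes to +15.1 kcal/mol. +12.7 kcal/mol is the entropy term by itself: two freely moving molecules have become one, which trades translation and rotation for vibration; beside the entropy term stands +2.4 kcal/mol of zero-point energy and thermal enthalpy. Whatever the class, over 30,148 computed steps in which two molecules become one, the largest with 28 non-hydrogen atoms, the median of the corrections is +18.1 kcal/mol and four in five fall between +16.0 kcal/mol and +19.8 kcal/mol; for a similar step of a class not counted here the rule by the count of molecules says: add 18.1 kcal/mol to its electronic reaction energy; margin 2.1 kcal/mol. That margin comes from the classes counted, most of them cycloadditions, and does not hold for every class: many steps that join two molecules add only about 15 kcal/mol. In this one class 70 steps are counted: median correction +16.3 kcal/mol, four fifths of them between +15.0 kcal/mol and +16.9 kcal/mol; the step told here stands inside that range. For a further step of the class: add 16.3 kcal/mol to its electronic reaction energy to obtain the one in free energy; margin 1.3 kcal/mol (how far that range reaches from its median: at least four in five of the counted steps stay within that margin); a margin here is on the correction alone, not on the reaction energy's own accuracy. For this step the count of molecules alone leads to -6.5 kcal/mol, the calculation to -9.5 kcal/mol: a gap of 3.0 kcal/mol, outside the count's margin of 2.1 kcal/mol. The class's rule yields -24.6 kcal/mol plus 16.3 kcal/mol, that is -8.3 kcal/mol, and leaves 1.2 kcal/mol to the computed -9.5 kcal/mol: inside the class's margin of 1.3 kcal/mol; on this step the class's rule is the closer of the two.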